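How does this diazo ketone come apart into its two products, and how high is the barrier of that step?

Start with the groups around the reacting atoms, on the step as drawn: `CC(C)[C@H:2](CC#N)[C:1](=O)[CH:6]=[N+:9]=[N-:7]>>CC(C)[C@H:2](CC#N)[CH:6]=[C:1]=O.[N:9]#[N:7]`. The step drawn here, read from left to right, is a Wolff rearrangement.

C1 is the ketone carbon, double-bonded to its oxygen. One neighbour of C1 is C2, which bears a hydrogen, an isopropyl group and a cyanomethyl group. The other neighbour is C6, which bears a hydrogen and the diazo group, with N9 attached to C6 and N7 at the end of the chain. As drawn, N9 carries the positive formal charge and N7 the negative one. The product side holds two molecules, a ketene and dinitrogen. C6-N9 breaks, and N9 leaves with N7 as dinitrogen, where N9-N7 is drawn as a triple bond in place of the double bond of the reactant. C2-C1 breaks and C2-C6 forms, as C2 passes from C1 to C6. C1-C6 rises to a double bond, and C1, now bonded to C6 and its oxygen alone, is the middle carbon of the ketene.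

Every structure stays as optimised in the gas phase; a solvent model changes the energy alone; barriers are told in electronic energy, at B3LYP-D3(BJ)/def2-SVP; as its zero a barrier has the reactant at its lowest located minimum. The barrier of this step is 43.5 kcal/mol in a conductor-like polarizable continuum model of acetonitrile, 44.0 kcal/mol in the SMD (solvation model based on density) continuum model of acetonitrile, and the shift is +0.5 kcal/mol. Looking at all 110 counted steps of this class, this change of model moves the barrier by +0.6 kcal/mol in the median; +0.3 kcal/mol to +0.8 kcal/mol covers eight of ten steps; this step is one of the counted; it lies within that span. Turning to a further step of this class, add 0.6 kcal/mol to the value in the conductor-like model of acetonitrile, and the result estimates that step's barrier in the SMD model of acetonitrile, plus or minus 0.3 kcal/mol, the farthest that the span runs from its median; that margin is on the change of model alone. Carried out on this step, the rule gives 43.5 kcal/mol plus 0.6 kcal/mol, that is 44.1 kcal/mol, and the calculation in the SMD model of acetonitrile has 44.0 kcal/mol; the gap, 0.1 kcal/mol, lies inside the margin; without the 0.6 kcal/mol of the rule the gap is 0.5 kcal/mol. On the same geometries the more reliable ωB97M-V/def2-TZVP puts this step's gas-phase barrier 9.6 kcal/mol lower than B3LYP-D3(BJ)/def2-SVP does.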